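Which bonds change in the step `COC(=O)C[C:9](=[O:4])[CH2:6][SiH:1](C)C>>COC(=O)C[C:9]([O:4][SiH:1](C)C)=[CH2:6]`, and how high is the barrier of that step?

Si1-O4 has to be made and Si1-C6 has to be broken. The step drawn here, read from left to right, is a 1,3-shift of a silyl group from carbon to oxygen.

The reactant `COC(=O)C[C:9](=[O:4])[CH2:6][SiH:1](C)C` is a methyl ester. Its chain runs from the ester carbonyl carbon through one methylene group to the ketone carbon C9, and that methylene group keeps the ketone and the ester apart. C9 carries the oxygen O4 by a double bond. On its other side, C9 is joined by a single bond to C6, a second methylene carbon. C6 bears the silicon atom Si1, which carries two methyl groups and one hydrogen. O4 has no bond to silicon in the reactant. The reacting atoms make up the open chain Si1, C6, C9, O4, and no ring is drawn on either side of the reaction. Neither side carries a formal charge.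

Si1-C6 breaks and Si1-O4 forms, taking the silicon atom from one end of that chain to the other. In the same step, C6-C9 rises to a double bond and C9-O4 drops to a single bond. The product `[CH2:6]=[C:9](CC(=O)OC)[O:4][SiH:1](C)C` is a silyl enol ether: O4 now bears Si1, and C9 now bears a terminal methylene group, C6, by a double bond. The ester group, the methylene group beside it and the two methyl groups and hydrogen on silicon stay untouched.

Barriers from the reactant at its lowest located minimum, in electronic energy, in the gas phase, on geometries optimised at B3LYP-D3(BJ)/def2-SVP. The barrier of this step: 31.6 kcal/mol at M06-2X/def2-TZVP; 30.8 kcal/mol at ωB97M-V/def2-TZVP; the move, -0.8 kcal/mol. Over 118 steps of the class, computed alike, that change has a median of -0.6 kcal/mol; its middle eight tenths run from -0.9 kcal/mol to -0.4 kcal/mol: this step lies inside that span. For a next step of this class computed alike: add the class's median to the barrier at M06-2X/def2-TZVP and allow for 0.3 kcal/mol: in eight of ten or more of these steps the sum lay that near the barrier at ωB97M-V/def2-TZVP. This step's own sum, 31.0 kcal/mol, misses its barrier at ωB97M-V/def2-TZVP by 0.2 kcal/mol: within the allowance; taken as it is, the barrier at M06-2X/def2-TZVP misses that at ωB97M-V/def2-TZVP by 0.8 kcal/mol; this step is one of the 118 steps counted.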